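What can be read off the structures before any energy is asked for? The reactant `F[C@H:9]([CH2:7][CH:3]=[CH2:8])[CH:1]=[CH2:5]` is a chain of six carbons with a vinyl group at each end. C9 bears the fluorine and is bonded both to the methylene C7 and to the alkene carbon C1. The two chain ends, C8 and C5, are unsubstituted methylene ends. In the product `F/[CH:9]=[CH:1]/[CH2:5][CH2:8][CH:3]=[CH2:7]` the fluorine still sits on C9, now an alkene carbon.

Which bonds must change? C8-C5 forms and C7-C9 breaks. C3-C7 rises to a double bond, and so does C9-C1. C8-C3 drops to a single bond, and so does C1-C5. The six reacting atoms form a ring at the transition state, and its shape is a boat.

What would one expect without a calculation? The forecaster reasoned that the boat eclipses the two allyl fragments and should cost extra energy against a chair. It thought that the fluorine on C9 would weaken the breaking bond somewhat, and that this should take a small amount off the barrier again. For the reaction energy, the forecaster argued that an internal alkene in place of a terminal one should help the product (a mistaken premise, since the new C9-C1 double bond also lies at an end of the carbon chain), and that fluorine on an alkene carbon should help it as well.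

Before any number can be weighed, its convention has to be known: barriers are counted from the reactant at its lowest located minimum; unless something else is named they are given in electronic energy, in the gas phase, at ωB97M-V/def2-TZVP//B3LYP-D3(BJ)/def2-SVP. For the climb the calculation gives a barrier of 49.2 kcal/mol in electronic energy above the reactant at its lowest located minimum at ωB97M-V/def2-TZVP//B3LYP-D3(BJ)/def2-SVP in the gas phase. On that height, the blind forecast of 39.0 kcal/mol for the barrier in electronic energy above the reactant at its lowest located minimum at ωB97M-V/def2-TZVP//B3LYP-D3(BJ)/def2-SVP in the gas phase came out 10.2 kcal/mol too low. For the balance of the two sides the calculation gives a reaction energy of 1.4 kcal/mol in electronic energy between the separate, relaxed molecules of the two sides at ωB97M-V/def2-TZVP//B3LYP-D3(BJ)/def2-SVP in the gas phase. On that balance, the blind forecast of -5.0 kcal/mol for the reaction energy in electronic energy between the separate, relaxed molecules of the two sides at ωB97M-V/def2-TZVP//B3LYP-D3(BJ)/def2-SVP in the gas phase came out 6.4 kcal/mol too low.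

Is the first number the only correct one for this saddle point? The kind of energy has to be checked. Zero-point energy is the vibrational energy that a molecule keeps even in its lowest vibrational state. According to the calculation, going from electronic energy to electronic energy with zero-point energy lowers the barrier by 1.3 kcal/mol. Next comes the enthalpy, where going from electronic energy to enthalpy lowers the barrier by 1.8 kcal/mol. For the free energy, going from electronic energy to free energy (harmonic, 1 atm) moves the barrier by 0.2 kcal/mol, which counts as about the same. With the other treatment of the low modes and the other standard state, the calculation gives a barrier of 48.7 kcal/mol in free energy (low modes after Grimme, 1 M) above the reactant at its lowest located minimum at ωB97M-V/def2-TZVP//B3LYP-D3(BJ)/def2-SVP in the gas phase.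

Which other starting point does the path itself offer? Here the calculation gives a barrier of 49.1 kcal/mol in electronic energy above the minimum at the reactant end of the path at ωB97M-V/def2-TZVP//B3LYP-D3(BJ)/def2-SVP in the gas phase.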